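Let me start with what is drawn in `C[CH2:5][C@H:3](C=O)[N+:7](C)(C)[O-:9]`. C3 carries a formyl group, one hydrogen and N7. N7 has a formal plus charge and bears two methyl groups and O9. O9 has a formal minus charge. Right next to C3 sits C5, which bears a methyl group and H5. Good, that is the whole reacting region.

Now I read across to the products, `C/[CH:5]=[CH:3]/C=O` and `C[N:7](C)[OH:9]`. H5 ends up on O9. So H5-C5 breaks and H5-O9 forms. N7 leaves C3, so C3-N7 breaks. C5-C3 rises to a double bond. That settles the bonds, and all of them belong to the one step.

Now the open questions. How high is the saddle point of this step? Is that height one number, or several? I need a convention before I can answer. The level is ωB97M-V/def2-TZVP//B3LYP-D3(BJ)/def2-SVP in the gas phase and the energies are given in electronic energy, unless something else is named; a barrier is counted from the reactant at its lowest located minimum.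

With that fixed, the calculation assigns this step a barrier in electronic energy above the reactant at its lowest located minimum at ωB97M-V/def2-TZVP//B3LYP-D3(BJ)/def2-SVP in the gas phase that comes to 23.8 kcal/mol.

That is one value for one saddle point. Next I hold the structures and swap the method that prices them. What does each method give? On the geometries optimised at B3LYP-D3(BJ)/def2-SVP, the saddle point's and those of the minima on both sides, the barrier in electronic energy above the reactant at its lowest located minimum in the gas phase comes to 10.5 kcal/mol at B3LYP-D3(BJ)/def2-SVP, 13.4 kcal/mol at B3LYP-D3(BJ)/def2-TZVP, 24.4 kcal/mol at M06-2X/6-311+G(d,p), 21.1 kcal/mol at ωB97X-D/6-311+G(d,p) and 23.8 kcal/mol at ωB97M-V/def2-TZVP.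

Now I set each one against the level that produced the geometries. I begin with the same functional. In electronic energy in the gas phase, the change from B3LYP-D3(BJ)/def2-SVP to B3LYP-D3(BJ)/def2-TZVP//B3LYP-D3(BJ)/def2-SVP raises the barrier, counted from the reactant at its lowest located minimum, by 2.9 kcal/mol. Next I move to a different functional. In electronic energy in the gas phase, the change from B3LYP-D3(BJ)/def2-SVP to M06-2X/6-311+G(d,p)//B3LYP-D3(BJ)/def2-SVP raises the barrier, counted from the reactant at its lowest located minimum, by 13.9 kcal/mol. One comparison of that kind remains. In electronic energy in the gas phase, the change from B3LYP-D3(BJ)/def2-SVP to ωB97X-D/6-311+G(d,p)//B3LYP-D3(BJ)/def2-SVP raises the barrier, counted from the reactant at its lowest located minimum, by 10.6 kcal/mol.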